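`[CH2:5]1[CH2:7][CH2:3][C@@H:2]([OH:6])[CH2:4][N:1]1c1[nH]nc(c1-c1ccncc1)-c1ccc(cc1)Cl`

Dear colleague, a pyrazole sits at the centre of this molecule, and the other rings hang from it by single bonds: a chlorobenzene with its chlorine opposite the point of attachment, a pyridine joined through the carbon opposite its nitrogen, and a piperidine joined through its nitrogen, N1.

`[CH2:5]1[CH2:7][CH2:3][C@@H:2]([OH:6])[CH2:4][N:1]1c1[nH]nc(c1-c1ccncc1)-c1ccc(cc1)Cl`

No bond forms or breaks: this is a piperidine ring moving out of its chair. The part that moves is the ring C2-C4-N1-C5-C7-C3, which closes through a bond from C3 back to C2. Both energies and geometries come from a neural network potential named OrbMol v2. Walk around that ring and you meet its substituents in turn. N1 carries the pyrazole, on the carbon that stands between the pyrazole's hydrogen-bearing nitrogen and the carbon holding the pyridine. The pyridine therefore sits beside the piperidine, and the chlorobenzene lies further round the pyrazole. C4 is a methylene group between N1 and C2. C2 is the stereocentre and carries the hydroxyl oxygen O6. C3, C7 and C5 are plain methylene groups with no substituents.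

The chair is the one in which O6 on C2 is axial. Whether this chair is the lower of the two was not computed.

The drawing leaves several things open. What shape does the ring reach when it leaves the chair? How deeply is the ring puckered along the way? Does N1 keep its geometry, given that it carries the pyrazole? How much energy does the step take?

From the chair the ring moves to a twist-boat. At the saddle point the ring's puckering amplitude comes to 0.55 Å; it is 0.53 Å in the chair and 0.75 Å in the twist-boat. The potential aims to copy ωB97M-V in def2-TZVPD. The angle sum at N1 goes from about 350° in the chair to 341° at the transition state and to about 350° in the twist-boat. The zero is the starting form, in gas-phase electronic energy, save where noted. Leaving the chair takes a climb of 8.7 kcal/mol in electronic energy to the saddle point, with 9.5 kcal/mol as the free energy of activation at 298 K (Grimme's treatment of low modes) on the same step. A single initial conformer stands behind the barrier. The end lies 3.6 kcal/mol above the start in electronic energy. The twist-boat faces 5.1 kcal/mol in electronic energy for the reverse step. In free energy at 298 K, the end minus the start is 3.8 kcal/mol. This is the first leg of a ring inversion; the way on to the other chair was not computed.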